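Given the structures in `[CH2:4]=[S+:8][O-:9].C[C:3]#[C:6]c1ccccn1>>C[C:3]1=[C:6](c2ccccn2)[CH2:4][S:8][O:9]1`, the forecaster thought that C4 and O9 would both reach for the two alkyne carbons and close a ring. The step drawn here, read from left to right, is a 1,3-dipolar cycloaddition of a sulfine (a thiocarbonyl oxide) to an alkyne. Partner A is `[CH2:4]=[S+:8][O-:9]`, which bears C4, S8 and O9, and partner B is `C[C:3]#[C:6]c1ccccn1`, which bears C3 and C6. In partner A, S8 stands between the methylene end C4 and the oxygen end O9. In partner B, C3 bears a methyl group, and C6 bears a pyridyl ring, joined through the ring carbon next to the nitrogen. Two bonds form, C4-C6 and O9-C3. As drawn, C4-S8 drops to a single bond, and C6-C3 goes from a triple to a double bond.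

The forecaster reasoned that C4 would be the more electron-rich terminus (probably a mistake, as in a sulfine that is normally the oxygen) and the more polarizable one, and that O9 would be a harder end and a poorer partner for early bond formation. The forecaster argued that the pyridyl ring would withdraw electrons and conjugate with the charge developing on C6. The forecaster mistakenly took that ring to make C6 the more electrophilic alkyne carbon (an acceptor ring makes the far carbon, C3, the more electrophilic one), and on that premise expected C4 to attack C6. The methyl group on C3 should donate a little, and C3 should then be the better site for a late approach of O9. The forecaster concluded that C4-C6 would be considerably more advanced than O9-C3 at the transition state. For the height of the barrier, the forecaster judged that partner A would be a modest dipole and that partner B would be a reluctant dipolarophile because its linear unit would have to bend. The forecaster expected a strongly exothermic reaction because two new single bonds would replace a triple bond and a weak dipolar unit. The transition state should then sit early on the path, with both new bonds still long.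

The optimised saddle point has a single imaginary frequency of 406i cm-1. Along the path the bonds change in one stage. At this saddle point the reacting atoms form a ring of five atoms. The first contact to examine joins the methylene end of partner A to the pyridyl-bearing alkyne carbon. The structure shows C4-C6 at 2.17 Å at the transition state; the forecast of 2.20 Å for C4-C6 came out 0.03 Å too long, which counts as a hit. In the finished ring the calculation reaches C4-C6 at 1.52 Å at the product end of the path. The second contact joins the oxygen end to the methyl-bearing alkyne carbon. Here the structure shows O9-C3 at 2.27 Å at the transition state, and the forecast of 2.45 Å for O9-C3 came out 0.18 Å too long. The closed ring has O9-C3 at 1.35 Å at the product end of the path.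

How far have the bonds come at the saddle point? The charges are IAO charges and the bond orders are of Wiberg's kind, in the IAO basis, at B3LYP-D3(BJ)/def2-SVP. The two new contacts carry a bond order of 0.36 for C4-C6 at the transition state and a bond order of 0.25 for O9-C3. Elsewhere in the ring the structure has a bond order of 1.39 for C4-S8, a bond order of 2.35 for C6-C3 and a bond order of 1.16 for S8-O9. C4-C6 has covered 36% of the way to its product bond order, and O9-C3 has covered 23% of the way to its product bond order. On average the two forming bonds stand at 29% of their change in bond order, with a synchronicity of 0.79 at the transition state. The blind forecast that the transition state would be early holds: the transition state is early.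

What passes between the partners at this point? The gap from the HOMO of partner A to the LUMO of partner B at B3LYP-D3(BJ)/def2-SVP, 6.0 eV, is larger than the gap from the HOMO of partner B to the LUMO of partner A at B3LYP-D3(BJ)/def2-SVP, 4.2 eV. Partner B has given up 0.05 e of charge at the transition state, and partner A has taken up 0.05 e of charge at the transition state.

Energies come at the end of the analysis. The level is ωB97M-V/def2-TZVP//B3LYP-D3(BJ)/def2-SVP in the gas phase and the energies are given in electronic energy, unless something else is named; a barrier is counted from the separated molecules. Over the whole step the calculation arrives at a reaction energy in electronic energy between the separate, relaxed molecules of the two sides at ωB97M-V/def2-TZVP//B3LYP-D3(BJ)/def2-SVP in the gas phase that comes to -54.6 kcal/mol. The climb to the saddle point can be divided into the cost of distorting each partner and the interaction between them. The 11.6 kcal/mol of electronic energy to distort partner A, the 12.4 kcal/mol of electronic energy to distort partner B and the electronic interaction energy of -14.7 kcal/mol between them add up to the barrier of 9.3 kcal/mol in electronic energy above the separated molecules at B3LYP-D3(BJ)/def2-SVP in the gas phase. The height of the climb also depends on the method applied to the same structures. Keeping the structures of the saddle point and of the minima on both sides as B3LYP-D3(BJ)/def2-SVP gave them, the barrier in electronic energy above the separated molecules in the gas phase is 9.3 kcal/mol at B3LYP-D3(BJ)/def2-SVP, 9.2 kcal/mol at B3LYP-D3(BJ)/6-31G(d), 13.9 kcal/mol at M06-2X/6-311+G(d,p), 8.8 kcal/mol at PBE0-D3(BJ)/def2-SVP and 19.7 kcal/mol at ωB97M-V/def2-TZVP. The blind forecast of 22.0 kcal/mol for the barrier in electronic energy above the separated molecules at ωB97M-V/def2-TZVP//B3LYP-D3(BJ)/def2-SVP in the gas phase came out 2.3 kcal/mol too high.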